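The forecaster had the drawn structures in front of it, along with the bonds that change, the level and the medium. It had no number from the calculation, no energy, no length and no charge. Here is the step as drawn: `C[C:3]#[N+:5][CH2-:8].CC(C)[C:2]#[CH:6]>>CC(C)[C:2]1=[CH:6][CH2:8][N:5]=[C:3]1C`. As drawn, from left to right, this step is a 1,3-dipolar cycloaddition of a nitrile ylide to an alkyne. Partner A is `[CH2-:8][N+:5]#[C:3]C`, which bears C3, N5 and C8, and partner B is `[CH:6]#[C:2]C(C)C`, which bears C2 and C6.

In partner A, C3 carries the methyl group and is triply bound to the positively charged N5, and C8 is a methylene end with a formal negative charge. In partner B, the isopropyl group sits on C2, and C6 carries a hydrogen. Two bonds form, C3-C2 and C8-C6. The product is a five-membered ring with one nitrogen in it, a carbon-nitrogen double bond and a carbon-carbon double bond.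

The forecaster reasoned that partner A was a very reactive dipole. It reasoned that the step was strongly exothermic and that the climb from the complex of the two partners should therefore be an easy one. It expected an early transition state, with both forming bonds still long. The forecaster reasoned, probably mistakenly, that the highest filled orbital of partner A had its largest lobe on C8; in a simple nitrile ylide that lobe is usually on the nitrile carbon, here C3. It reasoned that the lowest empty orbital of partner B was larger on C6, and that the isopropyl group pushed density toward C2, but it probably had this polarity backward, since an alkyl group usually pushes π density toward the far carbon, here C6. The forecaster expected C8-C6 to be the shorter of the two new bonds at the transition state, with C3-C2 the longer. It gave an expected figure for the barrier and for each of these two lengths.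

Now for the calculation. The level is ωB97M-V/def2-TZVP//B3LYP-D3(BJ)/def2-SVP in the gas phase, the energies are given in electronic energy and a barrier is counted from the complex of the two partners, unless something else is named. The climb comes as two figures. One is a barrier that comes to 6.1 kcal/mol in electronic energy above the separated molecules at B3LYP-D3(BJ)/def2-SVP in the gas phase. The one to carry forward is a barrier that comes to 12.7 kcal/mol in electronic energy above the complex of the two partners at ωB97M-V/def2-TZVP//B3LYP-D3(BJ)/def2-SVP in the gas phase. The blind forecast of 9.0 kcal/mol for the barrier in electronic energy above the complex of the two partners at ωB97M-V/def2-TZVP//B3LYP-D3(BJ)/def2-SVP in the gas phase lies 3.7 kcal/mol under the calculated value.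

How many stages does the path have? The path has a single stage. The step as a whole carries a reaction energy of -91.9 kcal/mol in electronic energy between the minima at the two ends of the path at ωB97M-V/def2-TZVP//B3LYP-D3(BJ)/def2-SVP in the gas phase.

Getting the partners into shape for the transition state has a price, and the electronic distortion energy of partner B at B3LYP-D3(BJ)/def2-SVP in the gas phase, 6.8 kcal/mol, is smaller than that of partner A, 9.8 kcal/mol. Against that cost stands an electronic interaction energy of -10.6 kcal/mol between the two distorted partners at the transition state at B3LYP-D3(BJ)/def2-SVP in the gas phase. On the orbitals, the gap from the HOMO of partner A to the LUMO of partner B at B3LYP-D3(BJ)/def2-SVP, 6.4 eV, is smaller than the gap from the HOMO of partner B to the LUMO of partner A at B3LYP-D3(BJ)/def2-SVP, 7.1 eV.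

Now the transition state itself, bond by bond. The structure there has C3-C2 at 2.46 Å at the transition state, against C3-C2 at 1.49 Å at the product end of the path. The blind forecast of 2.60 Å for C3-C2 at the transition state is 0.14 Å longer than the calculated value and counts as a hit. The new bond at the methylene end shows C8-C6 at 2.49 Å, against C8-C6 at 1.50 Å at the product end of the path. The blind forecast of 2.20 Å for C8-C6 at the transition state is 0.29 Å shorter than the calculated value.

Next come bond orders and charges. Bond orders are Wiberg bond orders in the IAO basis and charges are IAO charges, at B3LYP-D3(BJ)/def2-SVP. The two new bonds carry a bond order of 0.20 for C3-C2 at the transition state and a bond order of 0.21 for C8-C6. The two bonds inside the partners carry a bond order of 2.65 for C2-C6 and a bond order of 1.46 for C8-N5. On charge, partner A has given up 0.10 e of charge at the transition state, and partner B has taken up 0.10 e of charge at the transition state.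

How far have the new bonds come? C3-C2 stands at 19% of its change in bond order at the transition state, and C8-C6 stands at 20% of its change in bond order. At the transition state, C8-C6 and C3-C2 are about equally far along, with a synchronicity of 0.96 at the transition state. The blind forecast that the transition state would be early holds: the transition state is early.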